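As drawn, `O=[S:6]1(=O)[CH2:2][CH:8]=[CH:4][C:1](C2CC2)=[CH:9][CH2:7]1>>O=[S:6]=O.C1CC1/[C:1](=[CH:4]/[CH:8]=[CH2:2])[CH:9]=[CH2:7]` has a sulfur, S6, bearing two oxygens and bonded to two methylene carbons, C2 and C7, in a seven-membered ring. The step drawn here, read from left to right, is a cheletropic loss of sulfur dioxide from a 2,7-dihydrothiepine 1,1-dioxide to a hexa-1,3,5-triene whose middle double bond is cis along the chain.

The neighbours of the two methylene carbons are alkene carbons: C2 is bonded to C8, which is double-bonded to C4, and C7 is bonded to C9, which is double-bonded to C1. The single bond C4-C1 joins these two double bonds into a diene within the ring. C1 bears a cyclopropyl group and no hydrogen, whereas C4, C8 and C9 bear one hydrogen each. The two carbon-sulfur bonds, C2-S6 and C7-S6, break in the same step, and S6 is released with its two oxygens as sulfur dioxide. C2-C8 rises to a double bond, as do C9-C7 and C4-C1, while C8-C4 and C1-C9 each drop to a single bond. In the open chain, C2 and C7 are now terminal methylene carbons, each at the end of a new double bond, and C1 bears the cyclopropyl group on the new middle double bond.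

One level throughout, B3LYP-D3(BJ)/def2-SVP, geometries and harmonic frequencies included; 298.15 K, an ideal gas at 1 atm; in this class one molecule passes through the saddle point; each barrier is taken from the reactant at its lowest located minimum. To the electronic barrier are added the changes in zero-point energy and thermal enthalpy and the entropy term, which is minus the temperature times the change in entropy. A correction of -3.7 kcal/mol leads from this step's barrier of 20.3 kcal/mol in electronic energy to 16.6 kcal/mol in free energy. Taken alone the entropy term amounts to -1.6 kcal/mol; with one molecule, translation is kept and rotation nearly so, and what changes is vibration. 109 of this class's steps give a median correction of -4.0 kcal/mol; their middle four fifths span -4.7 kcal/mol to -3.1 kcal/mol; the step told here lies inside that range. The rule to carry over: electronic barrier less 4.0 kcal/mol gives the barrier in free energy, within 0.9 kcal/mol for at least four in five counted steps. On this step the rule predicts 16.3 kcal/mol, the calculation finds 16.6 kcal/mol, 0.3 kcal/mol away, inside the margin. With the geometries unchanged, a better level, ωB97M-V/def2-TZVP, gives this step an electronic barrier of 37.7 kcal/mol.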